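A: Take `C=C([N:1]=[CH2:6])/[C:3](C)=[CH:8]\C` as drawn. N1 is double bonded to the bare methylene C6 and single bonded to a carbon that bears a terminal methylene group. That same carbon is joined to C3. C3 bears a methyl group and is double bonded to C8, and C8 bears a methyl group and a hydrogen.

B: And the product?

A: It is `C=C1[N+:1](=[CH2:6])[C@@H:8](C)[C-:3]1C`. C8-N1 forms, so a four-membered ring closes. As drawn, C3-C8 drops to a single bond. N1 has a formal positive charge, C3 a formal negative one, and C8 is now a stereocentre.

B: What would one make of that from the drawings alone?

A: The forecaster reasoned that the nitrogen lone pair attacks C8 and that the electrons of the alkene are pushed onto C3. It thought that nothing quenches the separated charges in a small ring without solvent, so the product should lie above the neutral conjugated reactant. The forecaster concluded that the transition state should therefore look like the product. It expected the barrier to be made up of the cost of the ring plus that of the charge separation. With a single bond-forming event, the forecaster pictured a path with no plateau on the way.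

B: Then let us walk along it. What are the conventions?

A: For the energies, energies are given in electronic energy at B3LYP-D3(BJ)/def2-SVP in the gas phase, unless something else is named, and a barrier is counted from the minimum at the reactant end of the path. For the electronic bookkeeping, the charges are IAO charges and the bond orders are of Wiberg's kind, in the IAO basis.

B: Start in the middle of the stretch and look at the new contact between nitrogen and carbon.

A: There, 48% into the stretch of the path in which the bonds change, the electronic energy at B3LYP-D3(BJ)/def2-SVP in the gas phase stands at 52.4 kcal/mol above the minimum at the reactant end of the path; C8-N1 is 1.97 Å long (bond order 0.32).

B: Where does the top of the path come?

A: In the calculation, the transition state comes at 68% of the stretch of the path in which the bonds change. On its position, the blind forecast that the transition state would be late holds: judged by how far the bond changes have come, the transition state is late.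

B: How high is the top?

A: The path's own level yields a barrier in electronic energy above the minimum at the reactant end of the path at B3LYP-D3(BJ)/def2-SVP in the gas phase that comes to 57.2 kcal/mol. The single-point energy on the same geometry gives a barrier in electronic energy above the minimum at the reactant end of the path at ωB97M-V/def2-TZVP//B3LYP-D3(BJ)/def2-SVP in the gas phase that comes to 61.5 kcal/mol.

B: And the estimate of the height?

A: The blind forecast of 38.0 kcal/mol for the barrier in electronic energy above the minimum at the reactant end of the path at B3LYP-D3(BJ)/def2-SVP in the gas phase lies 19.2 kcal/mol under the calculated value.

B: Does anything interrupt the way over the top?

A: Regarding the form of the path, the blind forecast that the path would run in one stage holds: the path has a single stage.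

B: Then look at the ring bond once more, near the product end of the stretch.

A: On the far side of the top, 97% into the stretch of the path in which the bonds change, the electronic energy at B3LYP-D3(BJ)/def2-SVP in the gas phase stands at 51.6 kcal/mol above the minimum at the reactant end of the path; C8-N1 is 1.57 Å long (bond order 0.86).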